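`C[C:9](C)=[C:3](C)[CH:1](O)[O:2]O`

C9-O2 has to be made and C1-O2 has to be broken in `C[C:9](C)=[C:3](C)[CH:1](O)[O:2]O>>C[C:9](C)([O:2]O)/[C:3](C)=[CH:1]/O`. A carbon-oxygen bond forms, a carbon-oxygen bond breaks, a carbon-carbon single bond becomes a double bond and a carbon-carbon double bond becomes a single bond: this step and the other members of its class, steps that start from one molecule, taken from two public data sets and computed anew, share this pattern of bonds. The sorting looks at the changing bonds and at which of them share an atom, at nothing beyond in the molecule; the members hold up to 10 non-hydrogen atoms.

What is the reactant? It is an open-chain allylic hydroperoxide in which three carbons, C1, C3 and C9, form the reacting chain, and O2 is the oxygen of the hydroperoxide group bonded to C1.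

What sits at the reacting atoms as drawn? C1 is a saturated carbon that bears one hydrogen, a hydroxyl group, O2 and C3. O2 bears the second oxygen of the hydroperoxide group, and that oxygen ends in a hydrogen. C3 bears one methyl group and stands between C1 and C9. C9 bears two methyl groups and is joined to C3 by the double bond.

What happens to the carbon-carbon bonds? C3-C9 drops to a single bond, and C1-C3 rises to a double bond.

What is new in the product? It is an enol and a tertiary hydroperoxide in one molecule: O2 now stands on C9, a saturated carbon, while C1 is a doubly bonded carbon bearing its hydrogen and hydroxyl group. The new double bond is drawn with that hydroxyl group trans to C9.

What shape do the reacting atoms take at the saddle point? There C1, C3, C9 and O2 form a ring of four atoms.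

One level throughout, B3LYP-D3(BJ)/def2-SVP, geometries and harmonic frequencies included; 298.15 K, an ideal gas at 1 atm; in this class one molecule passes through the saddle point; each barrier is taken from the minimum at the reactant end of the path. A free energy of activation holds more than the electronic barrier: the changes in zero-point energy and thermal enthalpy, and the entropy change times minus the temperature.

-0.7 kcal/mol: that is the correction of this step, whose barrier is 45.4 kcal/mol in electronic energy and 44.7 kcal/mol in free energy. 284 steps counted for the class: a median correction of -2.2 kcal/mol, four in five between -3.3 kcal/mol and -0.7 kcal/mol; this step's correction lies at the upper end of that range.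

Taking 2.2 kcal/mol off the electronic barrier of each of these steps gave the one in free energy to within 1.5 kcal/mol in at least four cases in five: the margin to keep. The rule's answer for this step is 43.2 kcal/mol, the calculated barrier 44.7 kcal/mol; they part by 1.5 kcal/mol: inside the margin.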